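Look first at what sits around the reacting atoms in the reaction as drawn: `[H]/[N:4]=[CH:2]/C.C[CH2:9][C:7](O)(O)[OH:1]>>O[C:7](O)=[O:1].C[CH:2]([NH2:4])[CH2:9]C`. On the left you have two neutral molecules. The imine `[H]/[N:4]=[CH:2]/C` is a small one: C2 carries a methyl group and one hydrogen and is doubly bonded to N4, and N4 carries one hydrogen of its own. The partner, the triol `C[CH2:9][C:7](O)(O)[OH:1]`, has three hydroxyl groups on C7. One of them is labelled, O1 with its hydrogen H1. Next to C7 sits C9, a methylene carbon that carries two hydrogens and a methyl group. The steps of its class are taken from two public data sets and computed anew: those in which the same pattern of bonds between the same elements forms, breaks and changes in order.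

So what changes in this step? Begin with the carbon skeleton. C9-C7 breaks and C2-C9 forms, and the two-carbon chain of C9 and its methyl group ends up on the imine carbon. Now take the hydrogen. H1-O1 breaks and N4-H1 forms, and H1 ends up on the imine nitrogen. That makes two bonds that form and two that break. Does anything else change? Yes, two bonds change their order: C7-O1 rises to a double bond and C2-N4 drops to a single bond. The other two hydroxyl groups stay on C7 as drawn, and so does the methyl group on C2.

How many atoms take part in the ring at the saddle point? Six of them: C2, C9, C7, O1, H1 and N4, the ring of the reacting atoms at the transition state.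

And what comes out? Carbonic acid, `[O:1]=[C:7](O)O`, with its new double bond at C7, and the amine `C[CH2:9][CH:2](C)[NH2:4]`, whose C2 now bears an ethyl group and whose N4 bears two hydrogens.

Electronic energies in the gas phase, barriers from the separated molecules; both levels on geometries from B3LYP-D3(BJ)/def2-SVP. From B3LYP/def2-SVP to B3LYP-D3(BJ)/def2-SVP this step's barrier goes from 57.6 kcal/mol to 49.6 kcal/mol: by -8.0 kcal/mol. Of its class 130 steps are computed alike: for them that move has a median of -6.7 kcal/mol, and eight of ten lie between -8.1 kcal/mol and -5.5 kcal/mol: this step lies inside that span. The barrier at B3LYP/def2-SVP with the class's median added came within 1.4 kcal/mol of the barrier at B3LYP-D3(BJ)/def2-SVP in eight of ten or more of these steps: allow for as much on a next step of the class. This step's own sum, 50.9 kcal/mol, misses its barrier at B3LYP-D3(BJ)/def2-SVP by 1.3 kcal/mol: within the allowance; without the median added the miss is 8.0 kcal/mol; this step is itself among the 130 steps counted.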